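`C[Si](C)(C)O[C:4]1=[CH:6][C:1](=[O:5])[C:10](=[O:3])[O:9]1>>C[Si](C)(C)O[C:4]([CH:6]=[C:1]=[O:5])=[O:9].[C-:10]#[O+:3]`

`FC(F)[C:4]1=[CH:6][C:1](=[O:5])[C:10](=[O:3])[O:9]1>>FC(F)[C:4]([CH:6]=[C:1]=[O:5])=[O:9].[C-:10]#[O+:3]`

As drawn, from left to right, either reaction is a loss of carbon monoxide from a furan-2,3-dione to an alpha-oxoketene.

The reactant of the trimethylsiloxy member and that of the difluoromethyl member alike is a five-membered ring with two adjacent carbonyl groups. Around the ring run O9, C10, C1, C6 and C4, and C4 is bonded back to O9. C10 carries the carbonyl oxygen O3, C1 carries the carbonyl oxygen O5, C6 bears one hydrogen, and a double bond joins C4 and C6. Two bonds break, O9-C10 and C10-C1, and none forms. C10 leaves with O3 as carbon monoxide, and the ring opens to a chain. In that chain O9-C4 rises to a double bond, C1-C6 rises to a double bond and C6-C4 drops to a single bond; in the carbon monoxide C10-O3 rises to a triple bond. C4 is now a carbonyl carbon, and C6, C1 and O5 make up the ketene end of the chain. The one change between the reactions is the group on C4: a trimethylsiloxy group, attached through its oxygen, in the trimethylsiloxy member, and a difluoromethyl group, attached through its carbon, in the difluoromethyl member. This group stays bonded to C4 in the product. C4 is a ring atom whose bonds to O9 and C6 change order, and it stands next to O9, one end of a breaking bond.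

Both members' barriers are counted from the reactant at its lowest located minimum; the numbers compared are electronic energies at B3LYP-D3(BJ)/def2-SVP; at 1.0 kcal/mol or less a gap counts as too close to call; both media are asked on one set of geometries, optimised in the gas phase.

The barriers in the gas phase are 20.1 kcal/mol for the trimethylsiloxy member and 23.9 kcal/mol for the difluoromethyl member; the trimethylsiloxy member's is the lower by 3.8 kcal/mol.

In a conductor-like polarizable continuum model of toluene the barrier is 22.4 kcal/mol for the trimethylsiloxy member and 25.4 kcal/mol for the difluoromethyl member; between the two lies a gap of 3.0 kcal/mol, the trimethylsiloxy member being the lower.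

Going from the gas phase to the conductor-like model of toluene, the barrier of the trimethylsiloxy member moves by +2.3 kcal/mol, that of the difluoromethyl member by +1.5 kcal/mol; the gap, the difluoromethyl member's barrier less the trimethylsiloxy member's, goes from +3.8 kcal/mol to +3.0 kcal/mol: a move of 0.8 kcal/mol.

Among 345 counted pairs that 238 reactions of the class form, the sizes of the moves have these medians: 1.6 kcal/mol for a barrier, 0.2 kcal/mol for a gap; for eight of ten gaps the move is 0.5 kcal/mol or less; among the 196 pairs with a called gap in the gas phase the order is the same in the conductor-like model of toluene for 185, the other way round for none and too close to call for 11; this pair is one of those counted.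

With a further pair of the class in view, the gap in the gas phase stands for the gap in the conductor-like model of toluene, give or take 0.5 kcal/mol in eight cases of ten; a barrier by itself moves by 1.6 kcal/mol in the median, at least twice as far as a gap (0.2 kcal/mol); none of these numbers says how accurate the continuum model is.

For this pair the gap's move is 0.8 kcal/mol: beyond the 0.5 kcal/mol of eight in ten; the trimethylsiloxy member has the lower barrier in the gas phase and in the conductor-like model of toluene alike: the order holds.

How often such an estimate holds was counted on some computed cases of the class; for further cases it may hold less often.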